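`[CH:8]#[N+:4][NH-:3].C/[CH:5]=[CH:1]/C1CCC1`

The question is how high the barrier of this step is, counted from where and at what level.

In the first partner, a chain of three atoms, C8 carries one hydrogen and a triple bond to N4, N4 carries the formal positive charge, and N3 carries one hydrogen and the formal negative charge. In the second partner, C5 bears a methyl group and C1 bears a cyclobutyl group, and the two groups stand trans across the double bond. The reaction as drawn is `[CH:8]#[N+:4][NH-:3].C/[CH:5]=[CH:1]/C1CCC1>>C[C@H:5]1[CH:8]=[N:4][NH:3][C@@H:1]1C1CCC1`. C8-C5 forms and N3-C1 forms, while C5-C1 drops to a single bond and C8-N4 drops to a double bond. At the transition state the reacting atoms form a ring of five atoms. As drawn, from left to right, this step is a 1,3-dipolar cycloaddition of a nitrile imine to an alkene.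

The forecaster reasoned that an unsubstituted dipole should be highly reactive and have a small frontier orbital gap to the alkene. It expected the alkyl groups to help the dipole's electrophilic carbon a little, but it also expected them to add cost as the termini close in. The forecaster thought the cyclobutyl group would bring a slight penalty next to the forming N3-C1 bond. The forecaster reasoned that two new sigma bonds would replace the alkene pi bond and the dipole's pi system, and that the dipole's charge separation would be relieved. It expected alkyl substitution to trim that gain slightly.

Unless something else is named, an energy here is an electronic energy at ωB97M-V/def2-TZVP on geometries from B3LYP-D3(BJ)/def2-SVP in the gas phase and a barrier is counted from the separated molecules. The calculation gives a 9.1 kcal/mol barrier at ωB97M-V/def2-TZVP//B3LYP-D3(BJ)/def2-SVP in the gas phase, in electronic energy, above the separated molecules. For the climb to the saddle point, the blind forecast of 12.0 kcal/mol for the barrier in electronic energy above the separated molecules at ωB97M-V/def2-TZVP//B3LYP-D3(BJ)/def2-SVP in the gas phase proved 2.9 kcal/mol too high.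

The minimum at the reactant end of the path is a second starting point, the complex of the two partners. From there the step shows a 14.2 kcal/mol barrier at ωB97M-V/def2-TZVP//B3LYP-D3(BJ)/def2-SVP in the gas phase, in electronic energy, above the complex of the two partners.

The two zeros are separate points on one surface. Their distance comes next: counted from the complex of the two partners the barrier in electronic energy at B3LYP-D3(BJ)/def2-SVP in the gas phase is 6.8 kcal/mol higher than counted from the separated molecules. One caution: in a basis of this size each partner borrows the other's basis functions once the two are close, which lowers the complex and the transition state by a few kcal/mol against the separated molecules (basis-set superposition).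

Now the same saddle point across methods. Level after level on the same structures (the saddle point and the minima on both sides, from B3LYP-D3(BJ)/def2-SVP), the barrier in electronic energy above the separated molecules in the gas phase reads 5.6 kcal/mol at B3LYP-D3(BJ)/def2-SVP, 8.0 kcal/mol at M06-2X/6-311+G(d,p), 8.5 kcal/mol at ωB97X-D/def2-SVP and 9.1 kcal/mol at ωB97M-V/def2-TZVP. Two of these readings can also be set against the first. Set against B3LYP-D3(BJ)/def2-SVP, M06-2X/6-311+G(d,p)//B3LYP-D3(BJ)/def2-SVP raises the barrier, counted from the separated molecules, by 2.4 kcal/mol; both barriers are in electronic energy in the gas phase. In the same comparison, set against B3LYP-D3(BJ)/def2-SVP, ωB97X-D/def2-SVP//B3LYP-D3(BJ)/def2-SVP raises the barrier, counted from the separated molecules, by 2.9 kcal/mol; both barriers are in electronic energy in the gas phase.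

Continuum models of two solvents come last. For acetonitrile, going from the gas phase to a conductor-like polarizable continuum model of acetonitrile at B3LYP-D3(BJ)/def2-SVP, in electronic energy, raises the barrier, counted from the separated molecules, by 2.8 kcal/mol. With the second model of that solvent, going from the gas phase to the SMD (solvation model based on density) continuum model of acetonitrile at B3LYP-D3(BJ)/def2-SVP, in electronic energy, raises the barrier, counted from the separated molecules, by 2.0 kcal/mol. Turning to toluene, going from the gas phase to a conductor-like polarizable continuum model of toluene at B3LYP-D3(BJ)/def2-SVP, in electronic energy, raises the barrier, counted from the separated molecules, by 1.6 kcal/mol. With its second model, going from the gas phase to the SMD (solvation model based on density) continuum model of toluene at B3LYP-D3(BJ)/def2-SVP, in electronic energy, moves the barrier, counted from the separated molecules, by 0.9 kcal/mol: the two values count as about the same.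

The path ends at the five-membered ring `C[C@H]1C=NN[C@@H]1C1CCC1`. The step has a reaction energy of -68.0 kcal/mol at ωB97M-V/def2-TZVP//B3LYP-D3(BJ)/def2-SVP in the gas phase, in electronic energy, between the separate, relaxed molecules of the two sides. The blind forecast of -60.0 kcal/mol for the reaction energy in electronic energy between the separate, relaxed molecules of the two sides at ωB97M-V/def2-TZVP//B3LYP-D3(BJ)/def2-SVP in the gas phase proved 8.0 kcal/mol too high. The path shows a reaction energy of -62.9 kcal/mol at ωB97M-V/def2-TZVP//B3LYP-D3(BJ)/def2-SVP in the gas phase, in electronic energy, between the minima at the two ends of the path. The calculation also reports a reaction energy of -55.7 kcal/mol at B3LYP-D3(BJ)/def2-SVP in the gas phase, in electronic energy, between the minima at the two ends of the path.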